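In the reaction `Cc1ccc([C@@H:2]2[CH:3]=[CH:7][CH:6]=[CH:1]2)cc1>>Cc1ccc([C:2]2=[CH:3][CH:7]=[CH:6][CH2:1]2)cc1`, a para-tolyl group and a hydrogen, H2, sit on the same carbon, C2, of a five-membered all-carbon ring. The step drawn here, read from left to right, is a [1,5]-sigmatropic hydrogen shift. The reactant `Cc1ccc([CH:2]2[CH:3]=[CH:7][CH:6]=[CH:1]2)cc1` is a cyclopentadiene with its saturated ring carbon at C2. That atom carries four single bonds: one to H2, one to the aryl ring, and one each to its ring neighbours C3 and C1. C3 is doubly bonded to C7, and C1 is doubly bonded to C6; C7 and C6 are joined by a single bond. Each of these four carbons bears one hydrogen. The aryl ring is attached through one of its six carbons, and its methyl group stands para to that attachment. Neither the methyl group nor any aryl carbon appears among the bonds that change, while all five atoms of the five-membered ring do. Both species are neutral as drawn. H2 is the atom that changes its partner: H2-C2 breaks and H2-C1 forms, between two carbons that are direct neighbours in the ring. In the same step, C3-C7 drops to a single bond and C6-C1 drops to a single bond. The product `Cc1ccc([C:2]2=[CH:3][CH:7]=[CH:6][CH2:1]2)cc1` has new double bonds at C2-C3 and C7-C6. Its C1 is now a methylene carbon bearing the former H2 and its original hydrogen, and its C2 bears the aryl group and no hydrogen. Electronic energies in the gas phase, barriers from the reactant at its lowest located minimum; both levels on geometries from B3LYP-D3(BJ)/def2-SVP. The barrier of this step: 22.4 kcal/mol at M06-2X/def2-TZVP; 24.0 kcal/mol at ωB97M-V/def2-TZVP; the move, +1.6 kcal/mol. That move has a median of +0.2 kcal/mol in its class (502 steps computed alike) and runs from -0.4 kcal/mol to +1.0 kcal/mol in eight of ten: this step lies over the upper end of that span. A small median move, +0.2 kcal/mol: on a next step of this class computed alike allow for 0.8 kcal/mol around the barrier at M06-2X/def2-TZVP with the median added: so near the sum came to the barrier at ωB97M-V/def2-TZVP in eight of ten or more of these steps. For this step the sum is 22.6 kcal/mol and the barrier at ωB97M-V/def2-TZVP 24.0 kcal/mol: 1.4 kcal/mol apart, outside the allowance.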